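In this case the forecaster had the structures, the list of bonds that change, the level and the medium. Any distance at the saddle point, any energy and any charge lay outside its view. The reaction as drawn is `CC(=O)[N-:3]/[N+:7](C)=[N:8]/C.CCOC(=O)[C:1]#[CH:4]>>CCOC(=O)[C:1]1=[CH:4][N:3](C(C)=O)[N:7](C)[N:8]1C`. As drawn, from left to right, this step is a 1,3-dipolar cycloaddition of an azimine to an alkyne. Partner A is `C/[N:8]=[N+:7](\C)[N-:3]C(C)=O`, which bears N3, N7 and N8, and partner B is `[CH:4]#[C:1]C(=O)OCC`, which bears C1 and C4.

In partner A, N3 carries the acetyl group and the formal negative charge. The central N7 carries a methyl group and the formal positive charge, and the terminal N8 carries the other methyl group. In partner B, C1 bears the ester group and C4 bears the hydrogen. Two bonds form, N8-C1 and N3-C4, and the product has a five-membered ring. In that ring C1 and C4 are joined by a double bond, and the N7-N8 double bond has become a single bond.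

The forecaster reasoned that the ester group would make C4 the electrophilic site of the alkyne. It reasoned that the acetyl group would make N3 the less nucleophilic end of the dipole, and that N8 would be the more nucleophilic end. The forecaster judged that these two pairings would partly balance each other. It expected the N8-C1 contact to bring the methyl group on N8 against the ester group on C1, while the N3-C4 contact would bring the acetyl group only against a hydrogen. The forecaster concluded that N3-C4 should be the shorter bond at the transition state, and that N8-C1 should lag somewhat. The forecaster thought that an azimine should be a reactive dipole with a small gap to an activated alkyne, and that the acyl substituent should moderate this only somewhat. The forecaster inferred a definite figure for the barrier above the complex of the two partners. It expected the new bonds to be still long and the triple bond only starting to bend at the transition state, and it concluded that this transition state would be central.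

The geometry of the saddle point comes first. The optimised structure has N8-C1 at 2.42 Å at the transition state. The forecast of 2.30 Å for N8-C1 came out 0.12 Å too short, which counts as a hit. Across the forming ring, the same structure has N3-C4 at 1.96 Å. The forecast of 2.15 Å for N3-C4 came out 0.19 Å too long. N3-C4 at the transition state, 1.96 Å, is shorter than N8-C1, 2.42 Å. The ring of the product then carries N8-C1 at 1.43 Å at the product end of the path and N3-C4 at 1.39 Å.

The next question is the height of the saddle point. Unless something else is named, an energy here is an electronic energy at ωB97M-V/def2-TZVP on geometries from B3LYP-D3(BJ)/def2-SVP in the gas phase, and a barrier is counted from the complex of the two partners. On the geometries optimised at B3LYP-D3(BJ)/def2-SVP, the saddle point's and those of the minima on both sides, the barrier in electronic energy above the complex of the two partners in the gas phase comes to 10.4 kcal/mol at B3LYP-D3(BJ)/def2-SVP, 13.5 kcal/mol at B3LYP/6-31G(d), 13.6 kcal/mol at M06-2X/def2-TZVP, 10.1 kcal/mol at PBE0-D3(BJ)/def2-TZVP and 13.5 kcal/mol at ωB97M-V/def2-TZVP. The blind forecast of 14.0 kcal/mol for the barrier in electronic energy above the complex of the two partners at ωB97M-V/def2-TZVP//B3LYP-D3(BJ)/def2-SVP in the gas phase came out 0.5 kcal/mol too high, which counts as a hit. The path ends at the product minimum, with a -61.7 kcal/mol reaction energy in electronic energy between the minima at the two ends of the path at ωB97M-V/def2-TZVP//B3LYP-D3(BJ)/def2-SVP in the gas phase. The path has a single stage.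

Next comes what the saddle-point shapes cost each partner. The electronic distortion energy of partner A at B3LYP-D3(BJ)/def2-SVP in the gas phase, 8.8 kcal/mol, and that of partner B, 9.3 kcal/mol, are about the same. Against this cost stands an electronic interaction energy of -18.3 kcal/mol between the two distorted partners at the transition state at B3LYP-D3(BJ)/def2-SVP in the gas phase. The separate partners offer the HOMO of partner A at -6.1 eV at B3LYP-D3(BJ)/def2-SVP and the LUMO of partner B at -1.4 eV at B3LYP-D3(BJ)/def2-SVP for one pairing of frontier orbitals. The gap from the HOMO of partner A to the LUMO of partner B at B3LYP-D3(BJ)/def2-SVP, 4.7 eV, is smaller than the gap from the HOMO of partner B to the LUMO of partner A at B3LYP-D3(BJ)/def2-SVP, 6.0 eV.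

The remaining questions concern charge and bonding at the saddle point. The bond orders are of Wiberg's kind, in the IAO basis and the charges are IAO charges, at B3LYP-D3(BJ)/def2-SVP. Between the two molecules, partner A has given up 0.16 e of charge at the transition state, and partner B has taken up 0.16 e of charge at the transition state. The calculation assigns the new contacts an N8-C1 bond order of 0.22 at the transition state and an N3-C4 bond order of 0.43. The bonds of the original skeletons stand at an N8-N7 bond order of 1.46, an N7-N3 bond order of 1.18 and a C1-C4 bond order of 2.40. In terms of progress, N8-C1 has covered 21% of the way to its product bond order, and N3-C4 has covered 37% of the way to its product bond order. The two forming bonds have made 29% of their change in bond order on average. The blind forecast that the transition state would be central does not hold: this is an early transition state.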